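Which bonds have to be made and which broken, by their atom labels, in this reaction: `CC(C)C[C:4](=[O:9])[CH:2]=[C:3]=[O:1].CO[C:7]#[CH:5]>>CO[c:7]1[o:9][c:4](CC(C)C)[cH:2][c:3](=[O:1])[cH:5]1`? The step drawn here, read from left to right, is a [4+2] cycloaddition of an alpha-oxoketene with an alkyne to a 4H-pyran-4-one.

Two bonds form, O9-C7 and C3-C5, and none breaks. In the alpha-oxoketene, the ketone carbon C4 is double-bonded to O9 and joined to C2, which carries one hydrogen and is double-bonded to the ketene carbon C3. C3 is double-bonded to O1. C4 also carries an isobutyl group, attached through its methylene end. The alkyne has a methoxy group on C7 and one hydrogen on C5. The new O9-C7 bond joins the ketone oxygen to the methoxy-bearing alkyne carbon, and the new C3-C5 bond joins the ketene carbon to the hydrogen-bearing alkyne carbon. O9-C4 drops to a single bond, C2-C3 drops to a single bond, and C4-C2 rises to a double bond. The C7-C5 triple bond drops to a double bond. The product ring counts six atoms: O9, C4, C2, C3, C5 and C7.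

Nothing was optimised in a solvent model: the gas-phase geometries are kept, and the energy in such a model is computed on them as they are; the barriers told here are electronic energies, all at B3LYP-D3(BJ)/def2-SVP; a barrier is counted from the separated molecules. The barrier of this step is 3.4 kcal/mol in the gas phase, 5.1 kcal/mol in a conductor-like polarizable continuum model of toluene: a change of +1.7 kcal/mol. Looking at all 277 counted steps of this class, a median shift of +1.4 kcal/mol is found, and a span of +0.8 kcal/mol to +1.8 kcal/mol for eight of ten; this step, itself counted, lies within that span. Should a further step of the class come up, add 1.4 kcal/mol to the value in the gas phase, and the result estimates that step's barrier in the conductor-like model of toluene, in most cases within 0.6 kcal/mol (so far does the span reach from its median); such a margin leaves the continuum model's own error aside. For the step at hand, 3.4 kcal/mol plus 1.4 kcal/mol gives 4.8 kcal/mol; the calculation in the conductor-like model of toluene gives 5.1 kcal/mol, and that leaves 0.3 kcal/mol, inside the margin; the barrier in the gas phase, left as it is, lies 1.7 kcal/mol from the value computed in the conductor-like model of toluene.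

How often such an estimate holds was counted on some computed cases of the class; for further cases it may hold less often.

B3LYP-D3(BJ)/def2-SVP puts this step's gas-phase barrier too low: on the same geometries ωB97M-V/def2-TZVP gives 10.5 kcal/mol.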